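`C[S@:7](=[O:8])[CH2:5][CH2:9]c1ccncc1`

Look first at what sits at the reacting atoms. S7 carries a methyl group, O8 and C5, and it is drawn as a stereocentre. C5 is a methylene carbon joined to C9. C9 is a methylene carbon too: it bears H9, and it holds the pyridine ring at the carbon opposite the ring nitrogen. Now you can read the whole reaction as drawn: `C[S@:7](=[O:8])[CH2:5][CH2:9]c1ccncc1>>C[S:7][OH:8].c1cc([CH:9]=[CH2:5])ccn1`. As drawn, from left to right, this step is a sulfoxide syn elimination. What are these molecules? You start from one sulfoxide, and you end with two products, a sulfenic acid and a vinylpyridine. Which bonds change? Two bonds break: H9-C9 and C5-S7. One bond forms: H9-O8, which joins the hydrogen from C9 to the oxygen on S7. C9-C5 rises to a double bond, and S7-O8 drops to a single bond. What is new in the products? O8 now bears the former H9 and S7 bears only the methyl group and O8, while C5 ends as the terminal methylene of the new alkene. In this class one molecule passes through the saddle point; level, geometries and harmonic frequencies: B3LYP-D3(BJ)/def2-SVP, gas phase; both barriers count from the reactant at its lowest located minimum. Zero-point energy is what a molecule's vibrations keep at absolute zero; a barrier takes in its change from starting point to saddle point. This step's barrier is 22.6 kcal/mol in electronic energy and 18.5 kcal/mol with zero-point energy: a correction of -4.1 kcal/mol. Four in five of 71 counted steps of the class show a correction from -4.2 kcal/mol to -3.6 kcal/mol, median -4.0 kcal/mol; this step's correction lies inside that range. A margin of 0.4 kcal/mol around the electronic barrier less 4.0 kcal/mol took in at least four in five of these steps: keep it for a further step. Applied here the rule yields 18.6 kcal/mol, the calculation 18.5 kcal/mol; that leaves 0.1 kcal/mol, which is inside the margin. B3LYP-D3(BJ)/def2-SVP puts this step's electronic barrier too low: on the same geometries ωB97M-V/def2-TZVP gives 33.1 kcal/mol.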